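On seeing the structures, the forecaster thought of an acetyl group handed from nitrogen to carbon within one molecule. What can be read off the drawing before any number? The reactant is `C[C:4](=O)[NH:6][C:5](C)=[C:8]=N` and the product is `[H]/N=[C:8]([C:4](C)=O)/[C:5](C)=[N:6]/[H]`. In the reactant the acetyl carbon C4 is bonded to N6, and N6 is bonded to C5, which is bonded to C8. In the product C4 is bonded to C8. So C8-C4 forms and C4-N6 breaks, and the four atoms C4, N6, C5 and C8 make up the ring of the transition state.

How high did the forecaster put the climb? The forecaster reasoned that an acyl group should be the easiest kind to shift, because its carbonyl carbon could go tetrahedral. It reasoned that the carbonyl oxygen would take up the charge building on C4, and that this would make the shift cheaper than that of a plain alkyl group. Against this, the forecaster argued that a four-membered ring would be costly when an amide bond breaks while a carbon-carbon bond forms.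

Where did it put the saddle point? The forecaster expected both partial bonds to be stretched by like fractions, since it judged them to be of the same order in a compact ring. It expected the forming bond to be somewhat the longer of the two. The forecaster concluded that the transition state would be central.

What has to be known about the geometry is the pair of distances in the ring. The calculation gives 2.03 Å for C8-C4 and 1.56 Å for C4-N6 at the transition state. Distances alone do not say how much bonding there is, and that needs a definition: the charges are IAO charges and the bond orders are of Wiberg's kind, in the IAO basis, at B3LYP-D3(BJ)/def2-SVP on the data set's geometries. With that in hand the calculation gives a C8-C4 bond order of 0.41 at the transition state and a C4-N6 bond order of 0.78. On each bond's share of its change: C8-C4 has made 44% of its change in bond order, and C4-N6 has made 32% of its change in bond order. For the pair, on average the two forming and breaking bonds stand at 38% of their change in bond order. What of the two other ring bonds? There the calculation gives a C5-N6 bond order of 1.49 and a C8-C5 bond order of 1.22. And the charge that was to build on the acetyl carbon? The calculation puts 0.37 e on C4, with -0.25 e on N6 and -0.02 e on C8.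

Before any energy one has to ask what kind it is and whose. The convention is this: the level is B3LYP-D3/TZVP in the gas phase and the energies are given in electronic energy, unless something else is named; a barrier is counted from the reactant as the data set optimised it on its own. The saddle point and the energies, at B3LYP-D3/TZVP, come from the RGD1 data set, which assigned the saddle point to this reaction with a trained classifier and reports no path followed from it at a DFT level; ours, on the data set's geometries, are the bond orders and charges, at B3LYP-D3(BJ)/def2-SVP. For the forward step the calculation gives a 47.4 kcal/mol barrier in electronic energy at B3LYP-D3/TZVP in the gas phase (above the reactant as the data set optimised it on its own). Between the two sides it gives a reaction energy in electronic energy at B3LYP-D3/TZVP in the gas phase (between the molecules of the two sides, each as the data set optimised it on its own) that comes to 1.4 kcal/mol. For the way back it gives a reverse barrier in electronic energy at B3LYP-D3/TZVP in the gas phase (above the product as the data set optimised it on its own) that comes to 46.0 kcal/mol.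

Now item by item. On the forming bond: the blind forecast of 2.05 Å for C8-C4 at the transition state was 0.02 Å too long, which counts as a hit. On the breaking bond: the forecast of 1.90 Å for C4-N6 was 0.34 Å too long. On the place of the saddle point: the blind forecast that the transition state would be central does not hold: the saddle point is early. On the barrier: the blind forecast of 33.0 kcal/mol for the barrier in electronic energy at B3LYP-D3/TZVP in the gas phase (above the reactant as the data set optimised it on its own) was 14.4 kcal/mol too low.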